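Start with what sits on the carbons that have to react in `Cl[C:6]1=[CH:1]CC[CH:4]=[CH:8]1.CN(C)C(=O)[C:7]#[CH:3]>>CN(C)C(=O)[C:7]1=[CH:3][C@H:1]2CC[C@@H:4]1[CH:8]=[C:6]2Cl`. On the ring partner, C1 and C4 are the two ends of the diene, and each carries one hydrogen. A chlorine sits on C6, right beside C1, while C8, beside C4, carries a hydrogen. Two methylene carbons link C1 and C4 and complete the six-membered ring. On the other partner, the triple bond runs from C3, which carries a hydrogen, to C7, which carries the dimethylamide group.

As drawn, from left to right, this step is a Diels-Alder reaction with an alkyne as the dienophile. Turning an acyl group about its bond to the alkyne carbon can give more than one saddle point, and only one of them is given here, so its barrier is not shown to be the lowest; a check of eight reactions of amide, aldehyde, trifluoromethyl ketone and diester alkynes (b3lyp-d3bj with def2-svp, up to five starts each) found two to four, the two lowest about the same in height on six, close on two.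

Reading the drawing forward, two bonds form: C1-C3 and C4-C7. C6-C8 rises to a double bond. C1-C6 and C8-C4 each drop to a single bond, and C3-C7 drops to a double bond. In the drawn product the chlorine is still on C6 and the amide group is still on C7.

What should all this cost? The forecaster reasoned that the carbonyl beside the triple bond would make the alkyne electron-poor, so it should suit a cyclic diene. The forecaster judged that a tertiary amide would pull less than an ester or a ketone, because the nitrogen would feed its lone pair into the carbonyl. The forecaster thought the locked ring of the diene would help, but it expected a cyclohexadiene to react less readily than a cyclopentadiene. It reasoned that the diene ends would stand farther apart in the six-membered ring. For the energy of the whole step, the forecaster reasoned that two new single bonds would replace two pi bonds, and it expected an alkyne to release more energy than an alkene.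

Now for the height of the climb. To put a figure on it, unless something else is named, barriers are counted from the separated molecules and given in electronic energy, in the gas phase, at ωB97M-V/def2-TZVP//B3LYP-D3(BJ)/def2-SVP. In the calculation, the step has to clear a 17.2 kcal/mol barrier at ωB97M-V/def2-TZVP//B3LYP-D3(BJ)/def2-SVP in the gas phase, in electronic energy, above the separated molecules. The blind forecast of 22.0 kcal/mol for the barrier in electronic energy above the separated molecules at ωB97M-V/def2-TZVP//B3LYP-D3(BJ)/def2-SVP in the gas phase lies 4.8 kcal/mol over the calculated value.

Where the count begins is a choice worth spelling out. The path itself starts from a complex of the two partners, and there the step shows a 24.6 kcal/mol barrier at ωB97M-V/def2-TZVP//B3LYP-D3(BJ)/def2-SVP in the gas phase, in electronic energy, above the complex of the two partners. The same two starting points can also be set side by side on the method that built the geometries. Counted from the complex of the two partners the barrier in electronic energy at B3LYP-D3(BJ)/def2-SVP in the gas phase is 11.0 kcal/mol higher than counted from the separated molecules. The depth of the complex is no sharp number here: in a double-zeta basis close partners borrow each other's basis functions, and that lowers both the complex and the transition state by a few kcal/mol against the separated molecules.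

Now keep the structures and swap the method. One set of structures, the saddle point and the minima on both sides as optimised at B3LYP-D3(BJ)/def2-SVP, gives a barrier in electronic energy above the separated molecules in the gas phase of 10.0 kcal/mol at B3LYP-D3(BJ)/def2-SVP, 13.9 kcal/mol at M06-2X/6-31G(d), 11.2 kcal/mol at PBE0-D3(BJ)/def2-TZVP, 18.6 kcal/mol at ωB97X-D/def2-TZVP and 17.2 kcal/mol at ωB97M-V/def2-TZVP. Taken one at a time, going from B3LYP-D3(BJ)/def2-SVP to M06-2X/6-31G(d)//B3LYP-D3(BJ)/def2-SVP, in electronic energy in the gas phase, raises the barrier, counted from the separated molecules, by 3.9 kcal/mol. Next, going from B3LYP-D3(BJ)/def2-SVP to PBE0-D3(BJ)/def2-TZVP//B3LYP-D3(BJ)/def2-SVP, in electronic energy in the gas phase, raises the barrier, counted from the separated molecules, by 1.2 kcal/mol. Last, going from B3LYP-D3(BJ)/def2-SVP to ωB97X-D/def2-TZVP//B3LYP-D3(BJ)/def2-SVP, in electronic energy in the gas phase, raises the barrier, counted from the separated molecules, by 8.6 kcal/mol.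

That leaves where the step leads. The step delivers a reaction energy of -54.2 kcal/mol at ωB97M-V/def2-TZVP//B3LYP-D3(BJ)/def2-SVP in the gas phase, in electronic energy, between the separate, relaxed molecules of the two sides. The blind forecast of -45.0 kcal/mol for the reaction energy in electronic energy between the separate, relaxed molecules of the two sides at ωB97M-V/def2-TZVP//B3LYP-D3(BJ)/def2-SVP in the gas phase lies 9.2 kcal/mol over the calculated value. The path has a reaction energy of -45.9 kcal/mol at ωB97M-V/def2-TZVP//B3LYP-D3(BJ)/def2-SVP in the gas phase, in electronic energy, between the minima at the two ends of the path. That same path shows a reaction energy of -42.4 kcal/mol at B3LYP-D3(BJ)/def2-SVP in the gas phase, in electronic energy, between the minima at the two ends of the path.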